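On seeing the structures, the forecaster thought of a sigmatropic shift across a chain of six carbons. The reactant `CO[C@@H:4]([CH2:8][CH:1]=[CH2:2])[CH:3]=[CH2:9]` carries a methoxy group on C4, one end of the single bond C8-C4 that joins two three-carbon units. As drawn, C2-C9 forms between the two terminal carbons and C8-C4 breaks. C1-C8 rises to a double bond and so does C4-C3. C2-C1 drops to a single bond, and C3-C9 drops to a single bond as well. The product is `CO/[CH:4]=[CH:3]/[CH2:9][CH2:2][CH:1]=[CH2:8]`, in which the methoxy group stands on a double bond. The reacting atoms form a ring of six atoms at the transition state, and the arrangement asked about is the boat.

The forecaster reasoned that the oxygen lone pair would stabilize the new double bond of the product, and that this should pull the transition state somewhat toward the reactant side. It reasoned that the pull would stay limited, since a cyclic array of six electrons should need both partial bonds developed at once. The position guessed was therefore central. For the barrier, the forecaster argued that the boat would suffer from eclipsing and from repulsion between the two middle carbons of the ring, and that it should cost extra energy over a chair. The forecaster held that the methoxy group on C4 would act as a donor toward the character developing there as the old bond stretches, and that this should take some of the cost back. For the geometry, the forecaster expected the boat to stretch both partial bonds somewhat. It thought that the donor would shift the geometry toward the dissociative side, so the breaking bond was expected to be the longer of the two.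

The geometry comes before the energy. The calculation locates a saddle point with a single imaginary frequency of 468i cm-1, and it gives lengths of 2.32 Å for C2-C9 and 2.28 Å for C8-C4 at the transition state. In the motion across the saddle, C2-C9 makes up 52% of the stretching of the two forming and breaking bonds in the imaginary mode, while C8-C4 makes up 48% of the stretching of the two forming and breaking bonds in the imaginary mode. For what follows, bond orders are Wiberg bond orders in the IAO basis and charges are IAO charges, at B3LYP-D3(BJ)/def2-SVP. The calculation gives C2-C9 with a bond order of 0.33 at the transition state and C8-C4 with a bond order of 0.35. In terms of progress, C2-C9 stands at 34% of its change in bond order, and C8-C4 stands at 63% of its change in bond order. On the course of the rearrangement, along the path the bonds change in one stage.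

The energies need a convention: unless something else is named, an energy here is a free energy (low modes after Grimme, 1 atm) at ωB97M-V/def2-TZVP on geometries from B3LYP-D3(BJ)/def2-SVP in the gas phase, and a barrier is counted from the reactant at its lowest located minimum. The calculation gives a 46.9 kcal/mol barrier in free energy (low modes after Grimme, 1 atm) above the reactant at its lowest located minimum at ωB97M-V/def2-TZVP//B3LYP-D3(BJ)/def2-SVP in the gas phase. For the balance between the two sides it gives a reaction energy of -1.9 kcal/mol in free energy (low modes after Grimme, 1 atm) between the separate, relaxed molecules of the two sides at ωB97M-V/def2-TZVP//B3LYP-D3(BJ)/def2-SVP in the gas phase.

The verdicts can now be taken item by item. On the height of the climb, the blind forecast of 41.0 kcal/mol for the barrier in free energy (low modes after Grimme, 1 atm) above the reactant at its lowest located minimum at ωB97M-V/def2-TZVP//B3LYP-D3(BJ)/def2-SVP in the gas phase came out 5.9 kcal/mol too low. On where the saddle point lies along the way, the blind forecast that the transition state would be central holds: the saddle point is central. On the new bond, the blind forecast of 2.18 Å for C2-C9 at the transition state came out 0.14 Å too short, which counts as a hit. On the old bond, the forecast of 2.26 Å for C8-C4 came out 0.02 Å too short, which counts as a hit.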